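Start with what sits on the reacting atoms. In the diene `C/[CH:5]=[CH:7]/[CH:4]=[CH:2]/Cl`, C2 carries the chlorine and C5, at the other end, a methyl group; C4 and C7 lie between them. In the aldehyde `CC(C)[CH:9]=[O:3]`, the carbonyl carbon C9 bears an isopropyl group and is doubly bonded to O3. In the product `CC(C)[C@@H:9]1[O:3][C@@H:5](C)[CH:7]=[CH:4][C@H:2]1Cl`, C2-C9 forms and C5-O3 forms, and C4-C7 rises to a double bond. C9-O3, C2-C4 and C5-C7 each drop to a single bond. The saddle point is a ring of six reacting atoms, in the exo arrangement.

The forecaster reasoned that a plain aldehyde would be a weak partner for a diene. It reasoned that the chlorine on C2 would pull electron density from the very carbon that should attack C9. The methyl group on C5 was thought to donate at the end where it would not help the carbon-carbon bond (probably a mistake, since a donor on C5 tends to make the far end, C2, more nucleophilic), and the isopropyl group was expected to make C9 harder to reach. For the reaction energy, the forecaster argued that giving up a strong carbonyl double bond for an ether link should pay back less than an all-carbon cycloaddition would.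

Now the energies, and their convention: barriers are counted from the separated molecules; unless something else is named they are given in electronic energy, in the gas phase, at ωB97M-V/def2-TZVP//B3LYP-D3(BJ)/def2-SVP. For this saddle point the calculation gives a 24.5 kcal/mol barrier in electronic energy above the separated molecules at ωB97M-V/def2-TZVP//B3LYP-D3(BJ)/def2-SVP in the gas phase. The blind forecast of 30.0 kcal/mol for the barrier in electronic energy above the separated molecules at ωB97M-V/def2-TZVP//B3LYP-D3(BJ)/def2-SVP in the gas phase came out 5.5 kcal/mol too high. The product side comes out with a reaction energy of -27.8 kcal/mol in electronic energy between the separate, relaxed molecules of the two sides at ωB97M-V/def2-TZVP//B3LYP-D3(BJ)/def2-SVP in the gas phase. On that quantity, the blind forecast of -18.0 kcal/mol for the reaction energy in electronic energy between the separate, relaxed molecules of the two sides at ωB97M-V/def2-TZVP//B3LYP-D3(BJ)/def2-SVP in the gas phase came out 9.8 kcal/mol too high.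

The same saddle point can be quoted in other kinds of energy. Zero-point energy is the vibrational energy that a molecule keeps even at absolute zero. Including it, one finds a 26.5 kcal/mol barrier in electronic energy with zero-point energy above the separated molecules at ωB97M-V/def2-TZVP//B3LYP-D3(BJ)/def2-SVP in the gas phase. The next kind is a 25.5 kcal/mol barrier in enthalpy above the separated molecules at ωB97M-V/def2-TZVP//B3LYP-D3(BJ)/def2-SVP in the gas phase. Then comes a 40.1 kcal/mol barrier in free energy (harmonic, 1 atm) above the separated molecules at ωB97M-V/def2-TZVP//B3LYP-D3(BJ)/def2-SVP in the gas phase. With the other treatment of the low modes the result is a 40.6 kcal/mol barrier in free energy (low modes after Grimme, 1 atm) above the separated molecules at ωB97M-V/def2-TZVP//B3LYP-D3(BJ)/def2-SVP in the gas phase.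

Next, other levels on the same geometries: keeping the structures of the saddle point and of the minima on both sides as B3LYP-D3(BJ)/def2-SVP gave them, the barrier in electronic energy above the separated molecules in the gas phase is 19.1 kcal/mol at B3LYP-D3(BJ)/def2-SVP, 29.0 kcal/mol at B3LYP/6-31G(d), 21.8 kcal/mol at M06-2X/6-31G(d), 23.0 kcal/mol at ωB97X-D/def2-SVP and 24.5 kcal/mol at ωB97M-V/def2-TZVP. Against the geometry's own level, set against B3LYP-D3(BJ)/def2-SVP, B3LYP/6-31G(d)//B3LYP-D3(BJ)/def2-SVP raises the barrier, counted from the separated molecules, by 9.9 kcal/mol, both in electronic energy in the gas phase. Likewise, set against B3LYP-D3(BJ)/def2-SVP, M06-2X/6-31G(d)//B3LYP-D3(BJ)/def2-SVP raises the barrier, counted from the separated molecules, by 2.7 kcal/mol, both in electronic energy in the gas phase. Also, set against B3LYP-D3(BJ)/def2-SVP, ωB97X-D/def2-SVP//B3LYP-D3(BJ)/def2-SVP raises the barrier, counted from the separated molecules, by 3.9 kcal/mol, both in electronic energy in the gas phase.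

Changing the standard state as well, the computed value is a 38.8 kcal/mol barrier in free energy (low modes after Grimme, 1 M) above the separated molecules at ωB97M-V/def2-TZVP//B3LYP-D3(BJ)/def2-SVP in the gas phase.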